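Start with what sits on the reacting atoms. In the ketene `O=[C:3]=[CH:6]Cl`, C6 carries a chlorine and a hydrogen. C3 is the middle carbon, double-bonded to C6 on one side and to its own oxygen on the other. In the aldehyde `CC(C)(C)OC[CH:7]=[O:2]`, C7 carries a hydrogen and a methylene group, and that methylene is tied through an ether oxygen to a tert-butyl group. The product `CC(C)(C)OC[C@@H:7]1[O:2][C:3](=O)[C@@H:6]1Cl` is a four-membered ring lactone. In it the chlorine stays on C6, right beside the ring carbonyl C3, and the ether side chain stays on C7, while the ring oxygen O2 links C3 to C7. The drawings tell us which bonds have to change: C6-C7 forms and C3-O2 forms, while C6-C3 drops to a single bond and C7-O2 drops to a single bond.

Here is what one would expect from the drawings alone. The forecaster reasoned that the aldehyde oxygen O2 would attack with a lone pair at C3, the electrophilic carbon of the ketene. The forecaster concluded that C3-O2 should therefore develop first. It expected C6-C7 to close later in the same step. The forecaster argued that this second closure should ask for real reorganisation of both partners. It pictured a central transition state. The forecaster expected no separate intermediate between the two bond-forming events, so the path should run in one stage. The forecaster thought the chlorine on C6 should lower the barrier compared with a plain ketene. It also guessed a figure for the climb from the complex.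

Now to the calculation. Barriers are counted from the complex of the two partners; unless something else is named they are given in electronic energy, in the gas phase, at B3LYP-D3(BJ)/def2-SVP. The bond orders are of Wiberg's kind, in the IAO basis and the charges are IAO charges.

On the way up, the two bonds to watch are the new carbon-carbon bond and the new carbon-oxygen bond. At 24% of the stretch of the path in which the bonds change the electronic energy at B3LYP-D3(BJ)/def2-SVP in the gas phase is 19.6 kcal/mol above the complex of the two partners, with C6-C7 at 2.63 Å (bond order 0.10), C3-O2 at 1.78 Å (0.40).

How far along the path is the top? The transition state lies at 33% of the stretch of the path in which the bonds change.

The height of that top is what a synthetic chemist looks at next. The calculation arrives at a barrier in electronic energy above the complex of the two partners at B3LYP-D3(BJ)/def2-SVP in the gas phase that comes to 21.3 kcal/mol. The same geometry, taken through the second method, yields a barrier in electronic energy above the complex of the two partners at ωB97M-V/def2-TZVP//B3LYP-D3(BJ)/def2-SVP in the gas phase that comes to 25.4 kcal/mol. For the height of the climb, the blind forecast of 22.0 kcal/mol for the barrier in electronic energy above the complex of the two partners at B3LYP-D3(BJ)/def2-SVP in the gas phase came out 0.7 kcal/mol too high, which counts as a hit.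

Then comes the structure at the top itself. At the transition state, C3-O2 is further along than C6-C7. Seen against both ends of the path, the blind forecast that the transition state would be central holds: judged by how far the bond changes have come, the transition state is central.

To see how each new bond makes its way along the path, take each in turn. C3-O2 is half changed at 30% of the stretch of the path in which the bonds change, and C6-C7 is half changed at 47% of that stretch. Turning to the sequence of the two bonds, the blind forecast that C3-O2 would change before C6-C7 along the path has the numbers leaning in its favour: they put C3-O2 ahead, though not by enough on every measure for a firm call.

Past the top, the same two bonds deserve another look, on the way down to the ring. At 74% of the stretch of the path in which the bonds change the electronic energy at B3LYP-D3(BJ)/def2-SVP in the gas phase is 0.1 kcal/mol below the complex of the two partners, with C6-C7 at 1.79 Å (bond order 0.84), C3-O2 at 1.40 Å (0.94).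

Last comes the shape of the whole path from complex to ring. The blind forecast that the path would run in one stage holds: along the path the bonds change in one stage.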